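The forecaster had before it the two drawn structures, the list of bonds that change, and the level and medium at which the answer would be given; it had no energy, no geometry and no frequency from the calculation. The reactant is `N#C[C@H]1CN1`. The product is `[C-]#[N+][C@H]1CN1`. With labels on the atoms the whole step is written `C1N[C@H:8]1[C:4]#[N:1]>>C1N[C@H:8]1[N+:1]#[C-:4]`. The ring carbon C8 of the three-membered ring carries the cyano group through C4. In the product the same two-atom unit is attached through N1, with a formal positive charge on N1 and a formal negative charge on C4. C4-C8 breaks and N1-C8 forms. The three reacting atoms close a ring of three atoms at the transition state.

The forecaster pictured a bridged arrangement in which C8 would be partly bonded to C4 and to N1 at once. It reasoned that the starting isomer should be the more stable of the two, so that the forward climb would have to exceed the reverse one by the whole isomerization energy. The forecaster thought the exocyclic bond of the ring carbon would make C8 a poor bridging migrator. It reasoned that the lone pair of the ring nitrogen could offset this by donating to C8 in the bridged structure. The forecaster concluded that the barrier should be close to that of a simple alkyl analogue. From the expected energy difference between the two isomers the forecaster inferred that the transition state would be late. It expected both partial bonds to be stretched beyond ordinary single bonds, and it guessed that C8 would sit closer to N1 than to C4.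

Turning to the calculation, the path runs in one stage. The saddle point has a single imaginary frequency of 499i cm-1, and its geometry shows lengths of 1.87 Å for N1-C8 and 1.74 Å for C4-C8 at the transition state. The guess that C8 would sit closer to N1 than to C4 therefore does not hold. For reference, the calculation gives a C4-C8 distance of 1.45 Å at the reactant end of the path and an N1-C8 distance of 1.40 Å at the product end of the path. A convention is needed for what comes next: bond orders are Wiberg bond orders in the IAO basis and charges are IAO charges, at B3LYP-D3(BJ)/def2-SVP. By that count, the two forming and breaking bonds have made 43% of their change in bond order on average at the transition state, and the calculation gives a synchronicity of 0.91 at the transition state.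

The energies also need a convention: barriers are counted from the minimum at the reactant end of the path; unless something else is named they are given in electronic energy, in the gas phase, at ωB97M-V/def2-TZVP//B3LYP-D3(BJ)/def2-SVP. The calculation gives a 58.7 kcal/mol barrier in electronic energy above the minimum at the reactant end of the path at ωB97M-V/def2-TZVP//B3LYP-D3(BJ)/def2-SVP in the gas phase. Across the whole step it gives a reaction energy of 19.4 kcal/mol in electronic energy between the minima at the two ends of the path at ωB97M-V/def2-TZVP//B3LYP-D3(BJ)/def2-SVP in the gas phase.

The guesses can now be taken item by item. On the height of the climb, the blind forecast of 58.0 kcal/mol for the barrier in electronic energy above the minimum at the reactant end of the path at ωB97M-V/def2-TZVP//B3LYP-D3(BJ)/def2-SVP in the gas phase came out 0.7 kcal/mol too low, which counts as a hit. On the forming bond, the blind forecast of 1.80 Å for N1-C8 at the transition state came out 0.07 Å too short, which counts as a hit. On the breaking bond, the forecast of 1.85 Å for C4-C8 came out 0.11 Å too long, which counts as a hit. On where the saddle point lies along the path, the blind forecast that the transition state would be late does not hold: the transition state is central.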